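`O=[C:1]1[CH2:4][C@@:9](c2ccccc2)(c2ccc(Br)cc2)[O:6]1`

The reactant holds a four-membered ring. Its members are C1, C4, C9 and O6. C1 is a carbonyl carbon: it carries an exocyclic oxygen by a double bond and is joined to the ring oxygen O6 and to C4. C4 is a methylene group with two hydrogens, and it links C1 to C9. C9 carries a phenyl group and a bromophenyl group besides C4 and O6, so four different groups sit on it and it is a stereocentre. O6 closes the ring between C9 and C1. The step as drawn is `O=[C:1]1[CH2:4][C@@:9](c2ccccc2)(c2ccc(Br)cc2)[O:6]1>>O=[C:1]=[O:6].Brc1ccc([C:9](c2ccccc2)=[CH2:4])cc1`. On the right stand carbon dioxide, `O=C=O`, and the alkene `C=C(c1ccccc1)c1ccc(Br)cc1`. As drawn, from left to right, this step is a loss of carbon dioxide from a beta-lactone ([2+2] cycloreversion to an alkene).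

Two ring bonds break, C4-C1 and C9-O6. C4-C9 rises to a double bond, and O6-C1 rises to a double bond. C1 ends up in carbon dioxide with both of its oxygens. C4 becomes the methylene end of the alkene, and C9 keeps both aryl groups.

Which of the two ring bonds should give way first? The forecaster reasoned that a synchronous four-center fragmentation would be disfavored. It argued that the substitution pattern would decide the matter. Lengthening C9-O6 was expected to put positive charge on C9 and negative charge on the carboxylate-like oxygen still attached to C1. Both aryl rings should delocalize that positive charge, so this polar distortion should be cheap. C9-O6 should therefore stretch ahead of C4-C1. The forecaster pictured a transition state with a stretched carbon-oxygen bond beside a nearly intact carbon-carbon bond. With the ring opened in this polar sense, C4-C1 should break with little resistance. The forecaster thought that this break would release carbon dioxide and close the conjugated alkene. The forecaster concluded that the path would run through two recognizable stages, ring opening and then loss of carbon dioxide. The conjugated alkene and the stable carbon dioxide should make the fragmentation strongly downhill, and the forecaster judged that the transition state would sit roughly midway. The doubly aryl-stabilized carbocationic center was thought to lower the barrier considerably.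

Attention now turns to the computed path, followed from the reactant end toward the product end. The level is B3LYP-D3(BJ)/def2-SVP in the gas phase and the energies are given in electronic energy, unless something else is named; a barrier is counted from the minimum at the reactant end of the path. The bond orders are of Wiberg's kind, in the IAO basis. The atoms to watch are the two ends of each breaking ring bond. On the climb, at 49% of the stretch of the path in which the bonds change the electronic energy at B3LYP-D3(BJ)/def2-SVP in the gas phase is 26.2 kcal/mol above the minimum at the reactant end of the path, with C4-C1 at 1.60 Å (bond order 0.81), C9-O6 at 2.23 Å (0.24).

Where does the transition state lie? The transition state comes at 56% of the stretch of the path in which the bonds change. The blind forecast that the transition state would be central holds: judged by how far the bond changes have come, the transition state is central. At the transition state, C9-O6 is further along than C4-C1.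

Do the two ring bonds change together or one after the other? C9-O6 reaches half of its change at 35% of the stretch of the path in which the bonds change, and C4-C1 reaches half of its change at 67% of that stretch. The blind forecast that C9-O6 would change before C4-C1 along the path holds: along the path C9-O6 changes before C4-C1. Next comes the shape of the path as a whole. The forecast that the path would run in two stages does not hold: the path runs in one stage.

How high is the saddle point? The climb to it comes out as a 27.0 kcal/mol barrier in electronic energy above the minimum at the reactant end of the path at B3LYP-D3(BJ)/def2-SVP in the gas phase. Beside that figure stands a 34.7 kcal/mol barrier in electronic energy above the minimum at the reactant end of the path at ωB97M-V/def2-TZVP//B3LYP-D3(BJ)/def2-SVP in the gas phase. The blind forecast of 29.0 kcal/mol for the barrier in electronic energy above the minimum at the reactant end of the path at B3LYP-D3(BJ)/def2-SVP in the gas phase was 2.0 kcal/mol too high, which counts as a hit.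

What remains of the two ring bonds on the far side of the saddle point? Past it, at 96% of the stretch of the path in which the bonds change the electronic energy at B3LYP-D3(BJ)/def2-SVP in the gas phase is 2.8 kcal/mol above the minimum at the reactant end of the path, with C4-C1 at 2.22 Å (bond order 0.11), C9-O6 at 2.53 Å (0.01). At 96% of that stretch the path is not yet at its end: the energy there lies 20.2 kcal/mol above the minimum at the product end of the path. The calculation finds a reaction energy in electronic energy between the minima at the two ends of the path at B3LYP-D3(BJ)/def2-SVP in the gas phase that comes to -17.4 kcal/mol.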